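`FC(F)(F)/[C:5]([C:1](c1ccccc1)=[CH2:8])=[CH:4]/[CH3:2]`

Start with the chain itself, five carbons long: C2, C4, C5, C1, C8. You have a trifluoromethyl group on C5 and a phenyl group on C1, and both of these are inner carbons. C4 carries one hydrogen and links C5 to C2, the methyl carbon at one end. C8 is the methylene end on the other side, double-bonded to C1. Now read the reaction as drawn: `FC(F)(F)/[C:5]([C:1](c1ccccc1)=[CH2:8])=[CH:4]/[CH3:2]>>FC(F)(F)/[C:5](=[C:1](\c1ccccc1)[CH3:8])[CH:4]=[CH2:2]`. The step drawn here, read from left to right, is a [1,5]-sigmatropic hydrogen shift.

What has to change? H2 leaves C2 and goes over to C8, so H2-C8 forms and H2-C2 breaks. Along the chain, C2-C4 rises to a double bond and C5-C1 rises to a double bond. C4-C5 drops to a single bond, and C1-C8 drops to a single bond.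

What would you expect from these structures alone? The forecaster reasoned that the loss of H2 from C2 and its arrival at C8 were coupled through one cyclic array of atoms. It expected neither bond to change clearly ahead of the other, and it expected the path to run in a single stage. The forecaster thought the phenyl group would stay conjugated on both sides of the step. It judged the step close to thermoneutral, and it expected the transition state near the middle of the path. The hydrogen would have to bridge a gap and the chain would have to fold. The substituents on the inner carbons should give the chain some preorganisation, so the barrier should come a little below the plainest cases.

Now walk the path. One convention comes first: unless something else is named, an energy here is an electronic energy at B3LYP-D3(BJ)/def2-SVP in the gas phase, and a barrier is counted from the minimum at the reactant end of the path. The bond orders are of Wiberg's kind, in the IAO basis and the charges are IAO charges.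

Where does the transition state lie? The transition state lies at 49% of the stretch of the path in which the bonds change. Keep your eye on H2 between C2 and C8 at that point: at 49% of the stretch of the path in which the bonds change the electronic energy at B3LYP-D3(BJ)/def2-SVP in the gas phase is 35.7 kcal/mol above the minimum at the reactant end of the path, with H2-C8 at 1.42 Å (bond order 0.47), H2-C2 at 1.43 Å (0.45).

How high is that pass? You are looking at a 35.7 kcal/mol barrier in electronic energy above the minimum at the reactant end of the path at B3LYP-D3(BJ)/def2-SVP in the gas phase. Beside it stands a 40.3 kcal/mol barrier in electronic energy above the minimum at the reactant end of the path at ωB97M-V/def2-TZVP//B3LYP-D3(BJ)/def2-SVP in the gas phase. On the height, the blind forecast of 34.0 kcal/mol for the barrier in electronic energy above the minimum at the reactant end of the path at B3LYP-D3(BJ)/def2-SVP in the gas phase came out 1.7 kcal/mol too low, which counts as a hit. The blind forecast that the transition state would be central holds: judged by how far the bond changes have come, the transition state is central.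

Do the two bonds at H2 change in step? At the transition state, H2-C2 and H2-C8 are about equally far along. As for the sequence, the blind forecast that the two bonds would change together along the path is left without a verdict here. Regarding the profile, the forecast that the path would run in one stage holds: the path has a single stage.

Turn to H2 once more, on the far side of the saddle, with C8 and C2 in view: at 99% of the stretch of the path in which the bonds change the electronic energy at B3LYP-D3(BJ)/def2-SVP in the gas phase is 17.1 kcal/mol above the minimum at the reactant end of the path, with H2-C8 at 1.11 Å (bond order 0.89), H2-C2 at 2.05 Å (0.05). The point at 99% of that stretch is not the path's end: its energy stands 11.7 kcal/mol above the minimum at the product end of the path. The calculation gives a reaction energy in electronic energy between the minima at the two ends of the path at B3LYP-D3(BJ)/def2-SVP in the gas phase that comes to 5.4 kcal/mol. At this level, and between these minima, the step is more uphill than the forecaster's guess of close to thermoneutral.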